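Let us start with what the drawing gives us. Both alkenes, `[CH2:4]=[C:5](C)C` and `[CH2:4]=[C:5](C)Br`, have a methylene end at C4 and a carbon C5 that bears one methyl group. The second group on C5 is a methyl in the methyl member and a bromine in the bromo member. The partner in both reactions is the peracid `C[C:3](=[O:6])[O:10][OH:1]`, where O1 carries H1 and is bonded to O10, while C3 carries O10 and the carbonyl oxygen O6. Across the step we draw C4-O1 and C5-O1 forming, O1-O10 and O1-H1 breaking, and H1-O6 forming. C5 gains a bond to O1, so the change sits directly on a reacting atom.

From the structures one would expect the alkene to act as the nucleophile toward the peracid oxygen. The forecaster reasoned that the barrier should depend chiefly on how electron-rich the double bond would be. Two methyl groups on C5 should release electron density into the double bond. A bromine on C5 should withdraw electron density and leave a poorer nucleophile. The forecaster argued that a group placed directly at the site of bond formation should weigh heavily. It expected the methyl member to have the lower barrier, and it guessed a size for the gap.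

What follows is electronic energy at ωB97M-V/def2-TZVP on geometries from B3LYP-D3(BJ)/def2-SVP in the gas phase wherever nothing else is named, with each barrier counted from the separated molecules. As to the order of the two members, the blind forecast that the methyl member would have the lower barrier holds: the barrier in electronic energy above the separated molecules at ωB97M-V/def2-TZVP//B3LYP-D3(BJ)/def2-SVP in the gas phase for the bromo member, 27.5 kcal/mol, is higher than that for the methyl member, 21.7 kcal/mol. The blind forecast of 4.0 kcal/mol for the gap by which the methyl member would lie below the other, both barriers taken in electronic energy above the separated molecules at ωB97M-V/def2-TZVP//B3LYP-D3(BJ)/def2-SVP in the gas phase, came out 1.8 kcal/mol too small, which counts as a hit. Written from one member to the other, the barrier in electronic energy above the separated molecules at ωB97M-V/def2-TZVP//B3LYP-D3(BJ)/def2-SVP in the gas phase of the bromo member lies 5.8 kcal/mol above that of the methyl member.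

Now we go to the two saddle points. The group we changed stands on C5, and we look at C5-O1 now. C5-O1 at the transition state of the bromo member, 2.26 Å, is longer than that bond at the transition state of the methyl member, 2.13 Å. The other carbon on the board is C4, the methylene end. At that end, C4-O1 at the transition state of the bromo member, 1.88 Å, is shorter than that bond at the transition state of the methyl member, 2.04 Å. By bond order is meant the Wiberg bond order in the IAO basis, at B3LYP-D3(BJ)/def2-SVP. The share of its change in bond order that C4-O1 has made at the transition state of the bromo member, 48%, is larger than that at the transition state of the methyl member, 36%. Staying with the bromo member, C4-O1 at the transition state of the bromo member, 1.88 Å, is shorter than C5-O1, 2.26 Å, and at the transition state of the bromo member, C5-O1 is less advanced than C4-O1. Turning to the methyl member, C4-O1 at the transition state of the methyl member, 2.04 Å, is shorter than C5-O1, 2.13 Å.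

Then the peracid side of the board, with O1-O10, O1-H1 and H1-O6. The two members are about the same in the H1-O6 distance, the O1-H1 distance, the O1-O10 distance, the share of its change in bond order that C5-O1 has made, the share of its change in bond order that H1-O6 has made, the share of its change in bond order that O1-H1 has made and the share of its change in bond order that O1-O10 has made, all at the transition state. Within each member we can still ask how these bonds stand against each other. At the transition state of the bromo member, O1-O10 is further along than O1-H1. At the transition state of the methyl member, O1-H1 is less advanced than O1-O10. And where do the two saddle points stand on the path? The transition state is early in both members.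

The step ends at `CC1(C)CO1` or `C[C@]1(Br)CO1`, each beside `CC(=O)O`. The reaction energy in electronic energy between the separate, relaxed molecules of the two sides at ωB97M-V/def2-TZVP//B3LYP-D3(BJ)/def2-SVP in the gas phase for the methyl member, -51.0 kcal/mol, is lower than that for the bromo member, -49.9 kcal/mol.

Does the C5-O1 distance at the transition state go along with the barrier here?

In this pair the lower barrier in electronic energy above the separated molecules at ωB97M-V/def2-TZVP//B3LYP-D3(BJ)/def2-SVP in the gas phase goes with the shorter C5-O1 distance at the transition state.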